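`C[B:1](C)[C:5](C)(C)[C:3](C(F)F)=[O:4]`

In both reactions the reacting core is the same. A boron atom, B1, carrying two methyl groups, is bonded to C5. C5 carries two methyl groups of its own and is joined to C3, the carbon of a ketone, whose oxygen is O4. With the difluoromethyl group on C3, the reaction is drawn as `C[B:1](C)[C:5](C)(C)[C:3](C(F)F)=[O:4]>>C[B:1](C)[O:4][C:3](C(F)F)=[C:5](C)C`. With the 4-pyridyl group on C3, it is drawn as `C[B:1](C)[C:5](C)(C)[C:3](c1ccncc1)=[O:4]>>C[B:1](C)[O:4][C:3](c1ccncc1)=[C:5](C)C`.

What do the drawings ask of these atoms? Boron moves from carbon to oxygen: B1-O4 forms and B1-C5 breaks. C3-O4 drops to a single bond and C5-C3 rises to a double bond. Each product carries boron on O4, and the two methyl groups of C5 now stand on one end of that double bond.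

What is changed, and where does it stand? One group only: the substituent on C3, difluoromethyl in one reaction, 4-pyridyl in the other. C3 belongs to neither the bond that forms nor the bond that breaks, yet it stands next to both C5 and O4, the two atoms between which B1 travels. That leaves four questions open. How high is the barrier in each member, how far has each boron bond come at the transition state, how evenly do the bonds change, and where does each step end?

How high, then? Energies are given in electronic energy at ωB97M-V/def2-TZVP//B3LYP-D3(BJ)/def2-SVP in the gas phase and a barrier is counted from the reactant at its lowest located minimum, unless something else is named. For this one exchange on C3, going from the 4-pyridyl member to the difluoromethyl member raises the barrier in electronic energy above the reactant at its lowest located minimum at ωB97M-V/def2-TZVP//B3LYP-D3(BJ)/def2-SVP in the gas phase by 5.0 kcal/mol, from 9.9 kcal/mol to 14.9 kcal/mol.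

Now the transition states, one bond at a time. The bond orders are of Wiberg's kind, in the IAO basis, at B3LYP-D3(BJ)/def2-SVP. O4 is bonded to C3, the atom that carries the group. The bond to look at next is B1-O4: how far has it come in each member? The share of its change in bond order that B1-O4 has made at the transition state of the 4-pyridyl member, 48%, is smaller than that at the transition state of the difluoromethyl member, 55%.

C5 is the other neighbour of C3, and B1-C5 is the bond that breaks. How do the members compare there, and in the mean of the two bonds? The two members are about the same in the mean share of their change in bond order that the two forming and breaking bonds have made and the share of its change in bond order that B1-C5 has made, all at the transition state. Taking the two bonds against each other, at the transition state of the difluoromethyl member, B1-O4 is further along than B1-C5.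

How evenly do the bond changes run? The synchronicity at the transition state of the 4-pyridyl member, 0.92, is larger than that at the transition state of the difluoromethyl member, 0.83. And where on the path does the saddle point stand? The transition state is central in both members.

Where does each step end? The reaction energy in electronic energy between the reactant and the product, each at its lowest located minimum at ωB97M-V/def2-TZVP//B3LYP-D3(BJ)/def2-SVP in the gas phase for the 4-pyridyl member, -21.8 kcal/mol, and that for the difluoromethyl member, -21.6 kcal/mol, are about the same.

One question remains for the barriers: how do they stand at the level used for the geometries? The barrier in electronic energy above the reactant at its lowest located minimum at B3LYP-D3(BJ)/def2-SVP in the gas phase for the 4-pyridyl member, 10.2 kcal/mol, is lower than that for the difluoromethyl member, 15.6 kcal/mol.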